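Which bonds have to be made in `COC(=O)[N:5]=[N+:6]=[N-:2].CS[C:8]#[C:7]C>>COC(=O)[n:5]1[n:6][n:2][c:8](SC)[c:7]1C`? N5-C7 and N2-C8 are the two that form. No bond is marked as broken. On the left, C7-C8 is drawn as a triple bond; on the right it is a bond of the ring. N6-N2 belongs to the chain of three nitrogens on the left and to the ring on the right. The ester group is on N5, the methyl group is on C7, and the sulfur with its methyl group is on C8. The product holds a five-membered ring of three nitrogens and two carbons.

As drawn, from left to right, this step is a 1,3-dipolar cycloaddition of an azide to an alkyne.

What must be known before any barrier for this step can be trusted? First, where its geometries come from. The saddle point and the minima on both sides were optimised at B3LYP-D3(BJ)/def2-SVP, and each other level here is a single point on those geometries. That leaves two open questions. What does each change of level do to the barrier, and in which direction? And what is the barrier at each level?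

One convention comes first: unless something else is named, an energy here is an electronic energy at B3LYP-D3(BJ)/def2-SVP in the gas phase and a barrier is counted from the complex of the two partners.

Keep the functional and change the basis set: what happens? In electronic energy in the gas phase, the change from B3LYP-D3(BJ)/def2-SVP to B3LYP-D3(BJ)/def2-TZVP//B3LYP-D3(BJ)/def2-SVP raises the barrier, counted from the complex of the two partners, by 1.2 kcal/mol. What does a second functional do, with a basis set of its own? In electronic energy in the gas phase, the change from B3LYP-D3(BJ)/def2-SVP to M06-2X/6-31G(d)//B3LYP-D3(BJ)/def2-SVP raises the barrier, counted from the complex of the two partners, by 3.4 kcal/mol. And that second functional with another basis set? In electronic energy in the gas phase, the change from B3LYP-D3(BJ)/def2-SVP to M06-2X/def2-TZVP//B3LYP-D3(BJ)/def2-SVP raises the barrier, counted from the complex of the two partners, by 6.6 kcal/mol. What remains is a third functional. In electronic energy in the gas phase, the change from B3LYP-D3(BJ)/def2-SVP to ωB97X-D/def2-TZVP//B3LYP-D3(BJ)/def2-SVP raises the barrier, counted from the complex of the two partners, by 4.7 kcal/mol.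

Shifts alone leave the barriers themselves unstated, so each level has to be given in turn. In the calculation, on the geometries optimised at B3LYP-D3(BJ)/def2-SVP, the saddle point's and those of the minima on both sides, the barrier in electronic energy above the complex of the two partners in the gas phase comes to 22.2 kcal/mol at B3LYP-D3(BJ)/def2-SVP, 23.4 kcal/mol at B3LYP-D3(BJ)/def2-TZVP, 25.6 kcal/mol at M06-2X/6-31G(d), 28.8 kcal/mol at M06-2X/def2-TZVP and 26.9 kcal/mol at ωB97X-D/def2-TZVP.

One question is still open: what separates the two ends of the path? The calculation arrives at a reaction energy that comes to -58.6 kcal/mol between the minima at the two ends of the path, in electronic energy at B3LYP-D3(BJ)/def2-SVP in the gas phase. Taking the levels in the same order, the first single point brings a reaction energy that comes to -52.4 kcal/mol between the minima at the two ends of the path, in electronic energy at B3LYP-D3(BJ)/def2-TZVP//B3LYP-D3(BJ)/def2-SVP in the gas phase. Next comes a reaction energy that comes to -64.6 kcal/mol between the minima at the two ends of the path, in electronic energy at M06-2X/6-31G(d)//B3LYP-D3(BJ)/def2-SVP in the gas phase. The following entry is a reaction energy that comes to -56.7 kcal/mol between the minima at the two ends of the path, in electronic energy at M06-2X/def2-TZVP//B3LYP-D3(BJ)/def2-SVP in the gas phase. The fifth of the levels closes the series with a reaction energy that comes to -59.7 kcal/mol between the minima at the two ends of the path, in electronic energy at ωB97X-D/def2-TZVP//B3LYP-D3(BJ)/def2-SVP in the gas phase.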